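Take the reactant end of the path, where every bond is as drawn: `[CH:9]#[N+:4][NH-:7].C/[CH:8]=[CH:5]/[N+](=O)[O-]>>C[C@H:8]1[CH:9]=[N:4][NH:7][C@@H:5]1[N+](=O)[O-]`. As drawn, from left to right, this step is a 1,3-dipolar cycloaddition of a nitrile imine to an alkene.

The nitrile imine is `[CH:9]#[N+:4][NH-:7]`, a chain of three atoms. C9 carries one hydrogen and is drawn with a triple bond to N4. N4 carries a formal plus charge and no hydrogen, and a single bond joins it to N7. N7 carries one hydrogen and a formal minus charge. The two ends of this chain bear no carbon substituent. The alkene is `C/[CH:8]=[CH:5]/[N+](=O)[O-]`, with C8 and C5 joined by a double bond and the methyl and nitro groups drawn trans across it. C8 carries one hydrogen and the methyl group. C5 carries one hydrogen and the nitro group, whose nitrogen is bonded directly to C5. At this end of the path, the two molecules share no bond.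

The labels say which atoms meet: C9 goes to C8, and N7 goes to C5. The new bond C9-C8 joins the carbon end of the chain to the alkene carbon with the methyl group. The new bond N7-C5 joins the nitrogen end of the chain to the alkene carbon with the nitro group. Two bonds form, and no atom leaves. In the same step, C8-C5 drops to a single bond. C9-N4 is drawn triple on the left of the reaction and double on the right.

The product is `C[C@H:8]1[CH:9]=[N:4][NH:7][C@@H:5]1[N+](=O)[O-]`, a ring of five atoms: C8, C9, N4, N7 and C5. The formal charges drawn on N4 and N7 are gone, and N7 keeps its hydrogen. The methyl group now sits on ring atom C8, next to C9, and the nitro group on ring atom C5, next to N7. Both C8 and C5 are drawn as stereocentres, each with its hydrogen. At the saddle point, the reacting atoms form a ring of five atoms. What place does that saddle point take between these two ends of the path?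

Counted from the complex of the two partners, the energies are electronic, at B3LYP-D3(BJ)/def2-SVP in the gas phase; how far a bond has come is measured by the share made of its change in Wiberg bond order from end to end of the path. This step's barrier is 8.9 kcal/mol and its reaction energy -57.1 kcal/mol. At the saddle point C9-C8 measures 2.20 Å (bond order 0.31) and N7-C5 measures 2.49 Å (bond order 0.18). On the mean the two forming bonds have come 25% of their way at the saddle point; the 273 steps of its class computed alike show a median of 23%, eight of ten between 19% and 26%: this step lies at the upper edge of that span, within a point of its end. Of these steps the half with a reaction energy of -56.0 kcal/mol or under has its saddle points at a median of 22%, the other half at 25%: in this class the bonds have come less far at the saddle points of the more downhill steps; this step is of the more downhill half. Three classes, computed alike and ordered by their median reaction energies, each with that median and, behind it, the median of how far the bonds have come at its saddle points: this step's class, 273 steps: -56.0 kcal/mol, 23%; a Claisen-type [3,3]-sigmatropic rearrangement of an allyl vinyl or allyl aryl ether, sulfide or amine, 2,117 steps: -16.3 kcal/mol, 44%; an ester pyrolysis (syn elimination of an acid from a carboxylic or carbonic ester), 54 steps: +9.6 kcal/mol, 53%. Eight of ten or more of the steps of this step's class keep within 4 points of its median; allow for as much on a next step of the class; less far the more downhill that next step is.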